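What does somebody think on seeing `O=[C:8]1C[N:3]=[CH:9][O:7]1` set beside `O=[C:8]1C[N:3]1[CH:9]=[O:7]`? The forecaster thought of an acyl group changing hands inside a ring. As drawn, C8 sits in a five-membered ring, bonded to O7. In the product it sits in a three-membered ring, where the new bond C8-N3 forms. C8-O7 breaks. O7 ends as the oxygen of a formyl group on N3. The four reacting atoms, C8, N3, C9 and O7, make up a ring of four at the transition state.

What would have to be known to guess a barrier from that alone? The forecaster reasoned that N3 would act as the nucleophile and would have to swing its lone pair toward C8. It reasoned that N3 would have to bend down onto a carbon to which a short bridge already ties it. The three-membered product was expected to be a poor trade for the five-membered ring, so the step should cost energy. From that the forecaster concluded that the transition state should look like the product. The forming bond should then already be short, the forecaster argued. The breaking bond was expected to be stretched yet to keep some overlap, since the forecaster thought that O7 would still be needed to hold the bridged arrangement. The barrier was expected to stand above the product energy.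

Now the questions, one at a time. Where do the two bonds stand at the saddle point? The calculation gives C8-N3 at 1.97 Å and C8-O7 at 2.77 Å at the transition state. What are the reference lengths? The calculation gives C8-O7 measuring 1.40 Å at the reactant end of the path, and for the new bond it gives C8-N3 measuring 1.36 Å at the product end of the path. Is this a true saddle point, and what moves in it? The calculation finds a single imaginary frequency of 329i cm-1, and C8-N3 makes up 100% of the stretching of the two forming and breaking bonds in the imaginary mode.

Lengths alone do not tell how much bonding is left, and a convention is needed for that: charges are IAO charges and bond orders are Wiberg bond orders in the IAO basis. By the calculation, C8-O7 has covered 98% of the way to its product bond order at the transition state, whereas C8-N3 has covered 32% of the way to its product bond order. On the sequence, along the path C8-N3 lags behind C8-O7. What of the formyl unit? There the calculation gives C9-O7 with a bond order of 1.68 at the transition state and N3-C9 with a bond order of 1.25. Where does the charge go once O7 is released? On the oxygen the calculation gives -0.32 e on O7 at the reactant end of the path and then -0.51 e on O7 at the transition state. Does the path pause anywhere on the way? According to the calculation, the path has a single stage.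

How high is the climb, and from where is it counted? For everything that comes now, the level is B3LYP-D3(BJ)/def2-SVP in the gas phase and the energies are given in electronic energy, unless something else is named; a barrier is counted from the minimum at the reactant end of the path. The calculation gives a 54.3 kcal/mol barrier in electronic energy above the minimum at the reactant end of the path at B3LYP-D3(BJ)/def2-SVP in the gas phase. Does that figure depend on the functional? By the calculation, the same saddle point gives a barrier in electronic energy above the minimum at the reactant end of the path in the gas phase of 53.6 kcal/mol at M06-2X/def2-TZVP, 53.6 kcal/mol at ωB97M-V/def2-TZVP and 54.3 kcal/mol at B3LYP-D3(BJ)/def2-SVP. What lies at the other end? The calculation gives a reaction energy of 30.9 kcal/mol in electronic energy between the minima at the two ends of the path at B3LYP-D3(BJ)/def2-SVP in the gas phase.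

That leaves the four guesses to be held against these numbers. On the look of the saddle point, the blind forecast that the transition state would be late holds: the transition state is late. On the forming bond, the blind forecast of 1.72 Å for C8-N3 at the transition state came out 0.25 Å too short. On the breaking bond, the forecast of 1.98 Å for C8-O7 came out 0.79 Å too short. On the height of the climb, the blind forecast of 58.0 kcal/mol for the barrier in electronic energy above the minimum at the reactant end of the path at B3LYP-D3(BJ)/def2-SVP in the gas phase came out 3.7 kcal/mol too high.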